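Let's start at the board, with what you can read straight off the drawing. On the left stands `CC[C:6]#[N+:4][N-:3]C`, a chain of three labelled atoms. C6 carries the ethyl group, N4 sits in the middle with a formal plus charge, and N3 carries the methyl group and a formal minus charge. Beside it stands `COB(OC)[C:5]#[CH:9]`. Look at its triple bond: C5 carries the boron, with two methoxy groups on that boron, and C9 carries a hydrogen. So you have a three-atom unit with two open ends and a two-atom unit with two open ends. How many ways can those ends pair up? Two.

Take the pairing in which C6 goes to C9 and N3 goes to C5: `CC[C:6]#[N+:4][N-:3]C.COB(OC)[C:5]#[CH:9]>>CC[c:6]1[n:4][n:3](C)[c:5](B(OC)OC)[cH:9]1`. Two new bonds form here, C6-C9 and N3-C5, and the ring of the product has five atoms. The boron-bearing C5 ends up bonded directly to the methylated N3. This is the path named substituted carbon at nitrogen. Now swap the ends of the triple bond: `CC[C:6]#[N+:4][N-:3]C.COB(OC)[C:5]#[CH:9]>>CC[c:6]1[n:4][n:3](C)[cH:9][c:5]1B(OC)OC`. Again two new bonds form, this time C6-C5 and N3-C9. In the product, `CC[c:6]1[n:4][n:3](C)[cH:9][c:5]1B(OC)OC`, C5 is bonded to the ethyl-bearing C6, and the hydrogen-bearing C9 sits next to N3. That is the substituted carbon at carbon path.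

Now put yourself in the place of a forecaster who has these structures and no calculation. The forecaster reasoned that on the nitrogen path the boron group would have to approach the nitrogen with the methyl group. The forecaster argued that on the carbon path the small hydrogen on C9 would face that nitrogen instead. The forecaster assumed that the carbon end of the dipole would form its bond first and most completely. The forecaster reasoned, mistakenly, that the empty p orbital on boron would stabilise the negative charge growing on C5 only when C6 attacked there; it is nucleophilic attack at C9 that puts negative charge on C5. The forecaster expected that the substituted carbon at carbon path would have the lower barrier, and it guessed a definite size for the gap.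

Before any energy, fix the terms: unless something else is named, barriers are counted from the separated molecules and given in electronic energy, in the gas phase, at ωB97M-V/def2-TZVP//B3LYP-D3(BJ)/def2-SVP. The blind forecast that the substituted carbon at carbon path would have the lower barrier does not hold: the barrier in electronic energy above the separated molecules at ωB97M-V/def2-TZVP//B3LYP-D3(BJ)/def2-SVP in the gas phase on the substituted carbon at nitrogen path, 0.7 kcal/mol, is lower than that on the substituted carbon at carbon path, 2.7 kcal/mol. And the size of the gap? The blind forecast of 3.0 kcal/mol for the gap by which the substituted carbon at carbon path would lie below the other, both barriers taken in electronic energy above the separated molecules at ωB97M-V/def2-TZVP//B3LYP-D3(BJ)/def2-SVP in the gas phase, came out 5.0 kcal/mol too large.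

Those are heights, so let's look at the structures behind them. Walk each path up to its saddle point and watch the two new bonds. For how far each bond has come, one definition: the bond orders are of Wiberg's kind, in the IAO basis, at B3LYP-D3(BJ)/def2-SVP.

Start where C6 reaches for C9. The optimised structure has 2.26 Å for C6-C9 and 2.64 Å for N3-C5 at the transition state of the substituted carbon at nitrogen path. What do those distances mean in bond order? C6-C9 stands at 16% of its change in bond order, and N3-C5 stands at 8% of its change in bond order.

Now move across to the other pairing, with C6 reaching for C5 and N3 reaching for C9. In the calculation you find 2.50 Å for C6-C5 and 2.19 Å for N3-C9 at the transition state of the substituted carbon at carbon path. Read the same way, C6-C5 stands at 12% of its change in bond order, and N3-C9 stands at 20% of its change in bond order. So on this path the guess that the carbon end of the dipole would form its bond first and most completely does not hold. Where do these structures stand along their paths? The transition state is early in both paths.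

Now put the two paths side by side. The substituted carbon at nitrogen path is favoured over the substituted carbon at carbon path, of the paths computed. By what margin? The barrier in electronic energy above the separated molecules at ωB97M-V/def2-TZVP//B3LYP-D3(BJ)/def2-SVP in the gas phase of the substituted carbon at carbon path lies 2.0 kcal/mol above that of the substituted carbon at nitrogen path.

What about the two ring products you saw at the start? The reaction energy in electronic energy between the separate, relaxed molecules of the two sides at ωB97M-V/def2-TZVP//B3LYP-D3(BJ)/def2-SVP in the gas phase on the substituted carbon at nitrogen path, -109.6 kcal/mol, and that on the substituted carbon at carbon path, -110.6 kcal/mol, are about the same.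

One last question for you: what do the same two barriers look like at the geometry's own level? The barrier in electronic energy above the separated molecules at B3LYP-D3(BJ)/def2-SVP in the gas phase on the substituted carbon at nitrogen path, -3.5 kcal/mol, is lower than that on the substituted carbon at carbon path, -1.0 kcal/mol.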